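`c1ccc([C:5]2=[C:8](c3ncco3)[CH2:3][N:1]=[N:9][CH2:2]2)cc1`

The bonds to be made and broken here, C3-N1, C2-N9, C3-C8, C5-C2, N9-N1 and C8-C5, can all be read off the labels in `c1ccc([C:5]2=[C:8](c3ncco3)[CH2:3][N:1]=[N:9][CH2:2]2)cc1>>c1ccc([C:5]([C:8](c2ncco2)=[CH2:3])=[CH2:2])cc1.[N:1]#[N:9]`. As drawn, from left to right, this step is a retro-Diels-Alder loss of dinitrogen from a 3,6-dihydropyridazine to a diene.

The starting material is a six-membered ring of four carbons and two nitrogens. Walk around it and you pass C5, C8, C3, N1, N9 and C2, and then you are back at C5. Two double bonds stand in that ring, one between the carbons C5 and C8, the other between the nitrogens N1 and N9. The other four ring bonds are single. C3 is a methylene carbon between C8 and N1, and C2 is a methylene carbon between C5 and N9.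

Now the groups. C5 carries a phenyl group. C8 carries an oxazole ring, joined through the ring carbon that lies between the oxygen and the nitrogen of the oxazole. The two groups therefore stand on neighbouring carbons of the double bond. C2 is the neighbour of the phenyl-bearing C5, and C3 is the neighbour of the oxazole-bearing C8. N1 and N9 carry no substituent, and C2 and C3 carry only their two hydrogens each. None of the atoms of the phenyl group or the oxazole ring is among the reacting atoms.

Two bonds break: C3-N1 and C2-N9. Each is a single bond from a methylene carbon to a nitrogen. As drawn, no bond forms between atoms that were apart, and the gains lie in bonds already present. C3-C8 rises to a double bond. C5-C2 rises to a double bond. N9-N1 goes from a double bond to the triple bond of dinitrogen. C8-C5 drops to a single bond.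

One molecule goes in and two come out. N1 and N9 leave as dinitrogen, `N#N`. The carbons stay joined in an open chain, C3, C8, C5, C2, which is the diene `[CH2:2]=[C:5]([C:8](=[CH2:3])c1ncco1)c1ccccc1`. Its two ends are methylene groups, and its two inner carbons hold the oxazole ring on C8 and the phenyl group on C5.

How far have C3-N1 and C2-N9 come at the saddle point?

Energies are electronic, at B3LYP-D3(BJ)/def2-SVP in the gas phase, counted from the minimum at the reactant end of the path; how far a bond has come means the share made of its change in Wiberg bond order between the path's two ends. 12.4 kcal/mol up to the saddle point, -30.6 kcal/mol from end to end of the path. At the saddle point C3-N1 measures 1.80 Å (bond order 0.60) and C2-N9 measures 1.92 Å (bond order 0.52). At the saddle point the two breaking bonds have come 41% of their way on the mean; its class, 274 steps computed alike, has a median of 38%, with eight of ten from 35% to 41%: this step lies at the upper edge of that span, within a point of its end. Halved at the median of their reaction energies, -31.5 kcal/mol, these steps show a median of 38% at the saddle points of the more downhill half and of 39% in the other half: within a point of each other: in this class the two halves do not part; this step is of the less downhill half. Its class beside two others computed alike, in the order of their median reaction energies; each gives that median and the median of how far the bonds have come at the saddle points: this step's own class, 274 steps: -31.5 kcal/mol, 38%; 90 steps of the kind a Wolff rearrangement: -23.2 kcal/mol, 40%; 46 steps of the kind a 1,3-shift of a silyl group from nitrogen to oxygen: +9.2 kcal/mol, 51%. Within 3 points of the median of this step's class: there lie eight of ten or more of its steps, and so much a next step of the class has to allow for. With the geometries unchanged, a better level, ωB97M-V/def2-TZVP, gives this step a reaction energy of -36.4 kcal/mol. At ωB97M-V/def2-TZVP the median reaction energy for this step's class would be about -36 kcal/mol in place of -31.5 kcal/mol. At ωB97M-V/def2-TZVP the median reaction energy for the Wolff rearrangement would be about -33 kcal/mol in place of -23.2 kcal/mol.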